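`COC(=O)[C@:6]12[CH:11]=[CH:10][C@H:9]([C:8](=O)[O:2]1)[C:7](OC)=[CH:4]2`

The question asks how high the barrier of this step is, and how that number depends on the kind of energy and on the starting point of the count.

The ester group sits on C6, which also carries O2 of the bridge. The methoxy group sits on C7, and its neighbour C9 carries C8, the carbonyl carbon of the same bridge. C8 is bonded to O2, so the bridge runs from C9 through C8 and O2 to C6. The reaction as drawn is `COC(=O)[C@:6]12[CH:11]=[CH:10][C@H:9]([C:8](=O)[O:2]1)[C:7](OC)=[CH:4]2>>COC(=O)[c:6]1[cH:11][cH:10][cH:9][c:7](OC)[cH:4]1.O=[C:8]=[O:2]`. The step drawn here, read from left to right, is a retro-Diels-Alder loss of carbon dioxide from the bicyclic adduct of a 2-pyrone and an alkyne. Two bonds break, C9-C8 and C6-O2, and the six-membered ring of C4, C6, C7, C9, C10 and C11 remains as a benzene ring beside carbon dioxide.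

How high is the saddle point of this change? How far does its height move from one kind of energy to the next? And which minimum serves as the zero?

Barriers are counted from the reactant at its lowest located minimum; unless something else is named they are given in electronic energy, in the gas phase, at ωB97M-V/def2-TZVP//B3LYP-D3(BJ)/def2-SVP. The calculation gives a barrier in electronic energy above the reactant at its lowest located minimum at ωB97M-V/def2-TZVP//B3LYP-D3(BJ)/def2-SVP in the gas phase that comes to 15.3 kcal/mol.

Zero-point energy is the vibrational energy that a molecule keeps even in its lowest quantum state. With this term included, the saddle point stands at a barrier in electronic energy with zero-point energy above the reactant at its lowest located minimum at ωB97M-V/def2-TZVP//B3LYP-D3(BJ)/def2-SVP in the gas phase that comes to 14.0 kcal/mol. Enthalpy is the next kind of energy, and here the step has a barrier in enthalpy above the reactant at its lowest located minimum at ωB97M-V/def2-TZVP//B3LYP-D3(BJ)/def2-SVP in the gas phase that comes to 14.1 kcal/mol. Free energy comes next, with a barrier in free energy (harmonic, 1 atm) above the reactant at its lowest located minimum at ωB97M-V/def2-TZVP//B3LYP-D3(BJ)/def2-SVP in the gas phase that comes to 14.1 kcal/mol. The treatment of the low modes is a further setting, and it brings a barrier in free energy (low modes after Grimme, 1 atm) above the reactant at its lowest located minimum at ωB97M-V/def2-TZVP//B3LYP-D3(BJ)/def2-SVP in the gas phase that comes to 14.0 kcal/mol. The standard state is the last setting, and the harmonic treatment there has a barrier in free energy (harmonic, 1 M) above the reactant at its lowest located minimum at ωB97M-V/def2-TZVP//B3LYP-D3(BJ)/def2-SVP in the gas phase that comes to 14.1 kcal/mol. The low-mode treatment at that standard state has a barrier in free energy (low modes after Grimme, 1 M) above the reactant at its lowest located minimum at ωB97M-V/def2-TZVP//B3LYP-D3(BJ)/def2-SVP in the gas phase that comes to 14.0 kcal/mol.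

From where is the count made? This step has one reactant molecule, and each barrier so far starts at its lowest located minimum. The minimum at the reactant end of the path is a starting point of its own, and from it the calculation finds a barrier in electronic energy above the minimum at the reactant end of the path at ωB97M-V/def2-TZVP//B3LYP-D3(BJ)/def2-SVP in the gas phase that comes to 15.3 kcal/mol.

Where does the step lead? The path has a reaction energy in electronic energy between the minima at the two ends of the path at B3LYP-D3(BJ)/def2-SVP in the gas phase that comes to -58.0 kcal/mol. The step shows a reaction energy in electronic energy between the minima at the two ends of the path at ωB97M-V/def2-TZVP//B3LYP-D3(BJ)/def2-SVP in the gas phase that comes to -51.0 kcal/mol.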